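`C[C@@H:9]1[CH:7]=[C:1](C(F)(F)F)[CH2:8][O:2][C:6]1=O>>C/[CH:9]=[CH:7]/[C:1](C(F)(F)F)=[CH2:8].O=[C:6]=[O:2]`

`CC(=O)[C:1]1=[CH:7][C@H:9](C)[C:6](=O)[O:2][CH2:8]1>>CC(=O)[C:1](/[CH:7]=[CH:9]/C)=[CH2:8].O=[C:6]=[O:2]`

Taken from left to right as drawn, the one reaction is a retro-hetero-Diels-Alder loss of carbon dioxide from a 3,6-dihydro-2-pyranone to a diene and so is the other.

The trifluoromethyl member and the acetyl member share one ring skeleton and one set of bond changes, and as a bench chemist I read them as one drawing with a single group swapped. Each left-hand side is one molecule with a six-membered ring. Going round that ring, carbonyl carbon C6 is joined to O2 and to C9, which carries a methyl group. C9 is joined to C7, C7 is double-bonded to C1, and C1 is joined to C8, which closes back onto O2. Each right-hand side is two molecules: an open-chain diene running C9, C7, C1, C8, and carbon dioxide, built from C6 and O2 with the carbonyl oxygen. C9-C6 and C8-O2 break. C9-C7 and C1-C8 each rise to a double bond, C7-C1 drops to a single bond, and O2-C6 rises to a double bond. The changed group is the one on C1: trifluoromethyl in the trifluoromethyl member, acetyl in the acetyl member. On both sides it sits directly on C1, an atom whose bonds change, next to C7 and C8. The broken bond at C8 stands one atom away from C1, and C9-C6 stands further off, with C7 in between.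

Either member's reaction energy is a difference between the separate, relaxed molecules of the two sides: right-hand side less left-hand side; neither the kind of energy nor the medium changes: each number is an electronic reaction energy in the gas phase; the same structures, those optimised at B3LYP-D3(BJ)/def2-SVP, are used at both levels; lower means further towards the negative; at 1.0 kcal/mol or less apart, two reaction energies are too close to call.

At B3LYP-D3(BJ)/def2-SVP, 0.5 kcal/mol is computed as the reaction energy of the trifluoromethyl member, 4.1 kcal/mol as that of the acetyl member; the trifluoromethyl member's reaction energy is the lower of the two, by 3.6 kcal/mol.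

For the reaction energy at ωB97M-V/def2-TZVP the calculation returns 0.2 kcal/mol for the trifluoromethyl member and 4.1 kcal/mol for the acetyl member: the trifluoromethyl member is lower in reaction energy by 3.9 kcal/mol.

On paper, the acetyl member's reaction forwards and the trifluoromethyl member's backwards add up to an exchange, whose energy is the acetyl member's reaction energy less the trifluoromethyl member's.

The trifluoromethyl member's reaction energy shifts by -0.3 kcal/mol between B3LYP-D3(BJ)/def2-SVP and ωB97M-V/def2-TZVP; the acetyl member's shifts by 0.0 kcal/mol; the difference reads +3.6 kcal/mol at B3LYP-D3(BJ)/def2-SVP and +3.9 kcal/mol at ωB97M-V/def2-TZVP and so changes by 0.3 kcal/mol.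

From 306 reactions of this class 387 pairs were formed and counted: the median shift of a reaction energy is 1.3 kcal/mol in size, the median change of a difference 0.4 kcal/mol; eight in ten differences change by 1.2 kcal/mol or less; a lower member can be named at B3LYP-D3(BJ)/def2-SVP in 285 pairs: at ωB97M-V/def2-TZVP the same member is lower in 254, the other in none, and the call is too close in 31; this pair was itself counted.

If a further pair from the class is to be judged, carry the difference at B3LYP-D3(BJ)/def2-SVP over unchanged; eight times out of ten the difference at ωB97M-V/def2-TZVP lies within 1.2 kcal/mol of that; the lower member stays the lower in 254 of 285 pairs that can be ranked; one reaction energy alone shifts by 1.3 kcal/mol in the median, at least double the 0.4 kcal/mol of a difference; whether either level is right in itself, these counts do not say.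

The rule, applied to this pair, misses by 0.3 kcal/mol, within the 1.2 kcal/mol allowed; at B3LYP-D3(BJ)/def2-SVP as at ωB97M-V/def2-TZVP, the lower reaction energy belongs to the trifluoromethyl member.

How often such an estimate holds was counted on some computed cases of the class; for further cases it may hold less often.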